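What has to happen in `CN(C)C(=O)c1cccc(-[n:1]2[n:2][n:3][c:9](C)[n:8]2)c1>>CN(C)C(=O)c1cccc([N-:1][N+:8]#[C:9]C)c1.[N:3]#[N:2]`, and how high is the barrier for it?

Two bonds have to break, C9-N3 and N1-N2, and no bond forms between atoms that were apart. Start with the ring in `CN(C)C(=O)c1cccc(-[n:1]2[n:2][n:3][c:9](C)[n:8]2)c1`. It has five atoms, and going round it they run N1, N2, N3, C9, N8, with N8 bonded back to N1. Four of the five are nitrogen, so the ring is a tetrazole. N1 carries the benzene ring, which bears the dimethylamide group meta to the tetrazole, and C9 carries the methyl group.

Now cut the ring at the two bonds named. N2 and N3 are neighbours in the ring, so the two cuts free them as one unit with nothing else attached. That unit is `[N:3]#[N:2]`, and N2-N3 is drawn there as a triple bond. The other three ring atoms stay linked as an open chain, N1 to N8 to C9, and this chain is `CN(C)C(=O)c1cccc([N-:1][N+:8]#[C:9]C)c1`. Its two ends keep their groups: the aryl group on N1, the methyl group on C9. C9-N8 is drawn in this chain as a triple bond. N8 bears a positive formal charge and N1 a negative one, which makes the chain a nitrile imine. The tetrazole as drawn bears no formal charges, so the chain is neutral overall, as the starting molecule is. One molecule goes in and two come out, and the dimethylamide group is drawn alike on both sides.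

Each number in a solvent rests on single points at the gas-phase geometries, in electronic energy at B3LYP-D3(BJ)/def2-SVP, and is set against the gas phase; the barrier is counted from the minimum at the reactant end of the path; up to 0.5 kcal/mol counts as about the same. For this loss of dinitrogen, the calculation finds a barrier of 38.5 kcal/mol in the gas phase. With the conductor-like model, acetonitrile raises the barrier by 1.2 kcal/mol; toluene raises it by 0.7 kcal/mol. With SMD, acetonitrile raises the barrier by 2.0 kcal/mol; toluene raises it by 1.4 kcal/mol. The two continuum models part most for acetonitrile: SMD gives a barrier 0.8 kcal/mol higher than the conductor-like model. The benzene ring stays attached at N1 on both sides of the step. Charges are IAO charges. The labelled atoms are the five atoms of the tetrazole ring as drawn, N1, N2, N3, C9 and N8; at them C9-N3 and N1-N2 break, and C9-N8 and N2-N3 are drawn as triple bonds in the products. Signs aside, the labelled atoms bear 0.49 e less charge at the transition state than at the reactant end of the path. In every 100 steps computed alike whose labelled atoms bear over 0.10 e less charge, signs aside, at the transition state, acetonitrile in the conductor-like model lowers the barrier in 31, raises it in 34 and leaves it about the same in 35: this step belongs to the 34 with the higher barrier; in SMD acetonitrile raises this step's barrier.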